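I start with the drawing: `COC(=O)[N:9]=[N+:1]=[N-:5].O=C[CH:6]=[CH2:4]>>COC(=O)[N:9]1[N:1]=[N:5][C@@H:6](C=O)[CH2:4]1`. On the left, N9 carries the methoxycarbonyl group and stands at one end of a chain of three nitrogens, N9, N1 and N5. N5 is the other end of that chain and carries no group. In the partner, C6 carries the aldehyde group and C4 is a bare methylene end. On the right, N9 is bonded to C4 and N5 is bonded to C6, so N9-C4 and N5-C6 are the two new bonds. C4-C6 drops to a single bond, and N9-N1 drops to a single bond too. The product has a ring of five atoms, and C6 still carries the aldehyde group.

The step drawn here, read from left to right, is a 1,3-dipolar cycloaddition of an azide to an alkene.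

In the optimised transition state the reacting atoms form a ring of five atoms. Its shape is s-cis: the oxygen of the carbonyl group on C6 lies on the same side of its bond to C6 as the double bond C4-C6.

Now I list what is open. Which number do I call the barrier of this one saddle point? How high is it? Does that height hold from one method to the next? Does a surrounding continuum move it? Where does the step end?

I fix my terms: energies are given in electronic energy at ωB97M-V/def2-TZVP//B3LYP-D3(BJ)/def2-SVP in the gas phase, unless something else is named, and a barrier is counted from the separated molecules. The step has a barrier of 18.6 kcal/mol in electronic energy above the separated molecules at ωB97M-V/def2-TZVP//B3LYP-D3(BJ)/def2-SVP in the gas phase.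

Now I keep the structures and change the method. With the saddle point and the minima on both sides kept as optimised at B3LYP-D3(BJ)/def2-SVP, the barrier in electronic energy above the separated molecules in the gas phase comes to 11.2 kcal/mol at B3LYP-D3(BJ)/def2-SVP, 17.8 kcal/mol at M06-2X/6-311+G(d,p), 15.6 kcal/mol at M06-2X/6-31G(d) and 18.6 kcal/mol at ωB97M-V/def2-TZVP.

Next I measure against the level that made the geometries. From B3LYP-D3(BJ)/def2-SVP to M06-2X/6-311+G(d,p)//B3LYP-D3(BJ)/def2-SVP the barrier, counted from the separated molecules, rises by 6.6 kcal/mol; both barriers are in electronic energy in the gas phase. I take the remaining method in turn. From B3LYP-D3(BJ)/def2-SVP to M06-2X/6-31G(d)//B3LYP-D3(BJ)/def2-SVP the barrier, counted from the separated molecules, rises by 4.4 kcal/mol; both barriers are in electronic energy in the gas phase.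

Last comes the continuum, one model at a time. The barrier, counted from the separated molecules, rises by 1.3 kcal/mol on the way from the gas phase into a conductor-like polarizable continuum model of acetonitrile, at B3LYP-D3(BJ)/def2-SVP, in electronic energy. With the second model of that solvent, the barrier, counted from the separated molecules, moves by 0.3 kcal/mol, which counts as about the same, on the way from the gas phase into the SMD (solvation model based on density) continuum model of acetonitrile, at B3LYP-D3(BJ)/def2-SVP, in electronic energy.

I turn to the other solvent. The barrier, counted from the separated molecules, moves by 0.8 kcal/mol, which counts as about the same, on the way from the gas phase into a conductor-like polarizable continuum model of toluene, at B3LYP-D3(BJ)/def2-SVP, in electronic energy. Its second model gives this: the barrier, counted from the separated molecules, moves by 0.8 kcal/mol, which counts as about the same, on the way from the gas phase into the SMD (solvation model based on density) continuum model of toluene, at B3LYP-D3(BJ)/def2-SVP, in electronic energy.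

Where does the step end?

The path ends in a -19.3 kcal/mol reaction energy in electronic energy between the minima at the two ends of the path at B3LYP-D3(BJ)/def2-SVP in the gas phase.

The same path shows a -23.7 kcal/mol reaction energy in electronic energy between the minima at the two ends of the path at ωB97M-V/def2-TZVP//B3LYP-D3(BJ)/def2-SVP in the gas phase.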